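Start from the drawing of `O=[C:8]1[CH2:2][C@@H:4](c2cccc(Cl)c2)[O:7]1`. It is a four-membered lactone ring made of C8, C2, C4 and O7. C8 is the carbonyl carbon, with its oxygen outside the ring, and it is bonded to the ring oxygen O7 and to the methylene carbon C2. C4 carries one hydrogen and a phenyl ring with a chlorine meta to the point of attachment. C4 closes the ring through its bonds to C2 and O7.

Two fragmentations leave this one structure, and on each of them two ring bonds break. The first is the loss of a ketene, `O=[C:8]1[CH2:2][C@@H:4](c2cccc(Cl)c2)[O:7]1>>O=[C:8]=[CH2:2].Clc1cccc([CH:4]=[O:7])c1`. C2-C4 and O7-C8 break, C2-C8 rises to a double bond and C4-O7 rises to a double bond. That leaves `C=C=O` beside the aldehyde `O=Cc1cccc(Cl)c1`.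

The second is the loss of carbon dioxide, `O=[C:8]1[CH2:2][C@@H:4](c2cccc(Cl)c2)[O:7]1>>O=[C:8]=[O:7].Clc1cccc([CH:4]=[CH2:2])c1`. Here the opposite pair goes: C2-C8 and C4-O7 break, C2-C4 rises to a double bond and O7-C8 rises to a double bond. That leaves `O=C=O` beside the alkene `C=Cc1cccc(Cl)c1`. So the ring bonds that one path cuts are the ones the other path keeps.

The forecaster saw only the structures and reasoned from charge and product pairs. The forecaster reasoned that stretching C4-O7 would put positive character on C4 and that the aryl ring would spread it out. The two oxygens of the nascent carbon dioxide should accommodate the negative end. It argued that the alkene and carbon dioxide pair would lie far downhill and that this would pull the barrier down too. The forecaster thought that cleaving C2-C4 would offer no comparable charge stabilization. It judged that the ketene would be a high-energy product and that the aldehyde and ketene pair would be much less stable. The forecaster expected that the carbon dioxide path would have the lower barrier, and it also guessed a size for the gap.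

Energies are given in electronic energy at ωB97M-V/def2-TZVP//B3LYP-D3(BJ)/def2-SVP in the gas phase, unless something else is named, and a barrier is counted from the reactant at its lowest located minimum. On the two barriers, the blind forecast that the loss of carbon dioxide path would have the lower barrier holds: the barrier in electronic energy above the reactant at its lowest located minimum at ωB97M-V/def2-TZVP//B3LYP-D3(BJ)/def2-SVP in the gas phase on the loss of a ketene path, 53.6 kcal/mol, is higher than that on the loss of carbon dioxide path, 40.0 kcal/mol. The blind forecast of 12.0 kcal/mol for the gap by which the loss of carbon dioxide path would lie below the other, both barriers taken in electronic energy above the reactant at its lowest located minimum at ωB97M-V/def2-TZVP//B3LYP-D3(BJ)/def2-SVP in the gas phase, came out 1.6 kcal/mol too small, which counts as a hit.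

Now the saddle points. Bond orders are Wiberg bond orders in the IAO basis, at B3LYP-D3(BJ)/def2-SVP. At each one I want two things: how long the two breaking bonds are, and how far each has come.

Ketene side first: the optimised structure has 2.41 Å for C2-C4 and 1.61 Å for O7-C8 at the transition state of the loss of a ketene path. For those two bonds, C2-C4 has made 68% of its change in bond order, and O7-C8 has made 42% of its change in bond order.

Over on the carbon dioxide side, the saddle point has 1.73 Å for C2-C8 and 2.23 Å for C4-O7 at the transition state of the loss of carbon dioxide path. C2-C8 has made 34% of its change in bond order, and C4-O7 has made 81% of its change in bond order.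

Both paths now stand from the common zero. The loss of carbon dioxide path is favoured over the loss of a ketene path, of the paths computed, and the barrier in electronic energy above the reactant at its lowest located minimum at ωB97M-V/def2-TZVP//B3LYP-D3(BJ)/def2-SVP in the gas phase of the loss of carbon dioxide path lies 13.6 kcal/mol below that of the loss of a ketene path.

Next, what sets the two saddle points apart, one question at a time. Take the breaking pair on each path in turn. On the ketene side, at the transition state of the loss of a ketene path, O7-C8 is less advanced than C2-C4. On the other side, at the transition state of the loss of carbon dioxide path, C2-C8 is less advanced than C4-O7. As for the place of each saddle point between reactant and products, the transition state is central in both paths.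

Then the product sides. The reaction energy in electronic energy between the separate, relaxed molecules of the two sides at ωB97M-V/def2-TZVP//B3LYP-D3(BJ)/def2-SVP in the gas phase on the loss of a ketene path, 28.4 kcal/mol, is higher than that on the loss of carbon dioxide path, -9.9 kcal/mol.

Last, for my own reference, the barrier in electronic energy above the reactant at its lowest located minimum at B3LYP-D3(BJ)/def2-SVP in the gas phase on the loss of a ketene path, 46.4 kcal/mol, is higher than that on the loss of carbon dioxide path, 33.1 kcal/mol.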